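What share of its bond changes has the step `COc1ccccc1[C:7]1=[C:6](C)[CH2:3][S:2](=O)(=O)[CH2:5]1>>COc1ccccc1[C:7]([C:6](C)=[CH2:3])=[CH2:5].O=[S:2]=O` made at its saddle point, and where does that share stand among the steps of its class?

Two bonds have to be broken, C3-S2 and C5-S2, and three carbon-carbon bonds have to change order. C3-C6 rises to a double bond, C7-C5 rises to a double bond, and C6-C7 drops to a single bond. As drawn, from left to right, this step is a cheletropic loss of sulfur dioxide from a 3-sulfolene to a diene.

The reactant `COc1ccccc1C1=C(C)CS(=O)(=O)C1` is a five-membered ring of one sulfur atom and four carbon atoms, with one carbon-carbon double bond in the ring. In the labelled form, `COc1ccccc1[C:7]1=[C:6](C)[CH2:3][S:2](=O)(=O)[CH2:5]1`, S2 is joined to C3 and C5 and carries two oxygen atoms, each by a double bond. C3 is joined to C6, C5 is joined to C7, and C6 and C7 are the two atoms of the ring double bond.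

Now the groups at the reacting atoms. C3 and C5 are methylene carbons, each with two hydrogens and no further group. C6 bears a methyl group. C7 bears a phenyl ring with a methoxy group on the ring carbon next to the one joined to C7. The two ends of the sulfur bridge therefore have different neighbours as drawn: C3-S2 stands next to the carbon with the methyl group, and C5-S2 stands next to the carbon with the aryl group.

The diene `COc1ccccc1[C:7]([C:6](C)=[CH2:3])=[CH2:5]` is a chain of four carbons in the order C3, C6, C7, C5, with C3 and C5 as its terminal methylene ends. It keeps the methyl group on C6 and the methoxy-bearing phenyl ring on C7. The sulfur atom leaves with its two oxygen atoms as sulfur dioxide, `O=[S:2]=O`. No hydrogen changes its place in this step.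

What remains to be placed is the saddle point between these two ends.

How far a bond has come means the share that it has made of its change in Wiberg bond order between the path's two ends; energies are electronic, at B3LYP-D3(BJ)/def2-SVP, in the gas phase, counted from the minimum at the reactant end of the path. 20.1 kcal/mol up to the saddle point, +2.2 kcal/mol from end to end of the path. At the saddle point C3-S2 measures 2.44 Å (bond order 0.29) and C5-S2 measures 2.15 Å (bond order 0.44). The 408 steps of its class, computed alike, have a median of 54% for how far the two breaking bonds have come at the saddle point, and eight of ten lie between 50% and 58%; here it is 53% on the mean: this step lies inside that span. Cut in two at their median reaction energy, +1.1 kcal/mol, these steps stand so: the half with the lower reaction energies has its saddle points at a median of 54%, the other half at 55%: within a point of each other: in this class the two halves do not part; this step is of the half with the higher reaction energies. Three classes computed alike, in the order of their median reaction energies, each with that median and with the median of how far the bonds have come at its saddle points: 1,461 steps of the kind a 1,3-dipolar cycloaddition of a nitrile oxide to an alkene: -34.6 kcal/mol, 26%; 94 steps of the kind a six-electron ring closure of a dienylketene to a cyclohexa-2,4-dienone: -28.2 kcal/mol, 28%; this step's own class, 408 steps: +1.1 kcal/mol, 54%. Eight of ten or more of the steps of this step's class keep within 4 points of its median; allow for as much on a next step of the class. Oxidised sulfur needs a larger basis than def2-SVP. On the same geometries the more reliable ωB97M-V/def2-TZVP gives this step a barrier of 35.1 kcal/mol. For steps of this kind ωB97M-V/def2-TZVP puts the reaction energy about 13 kcal/mol higher than B3LYP-D3(BJ)/def2-SVP does, which would make it about +15 kcal/mol for this step. At ωB97M-V/def2-TZVP the median reaction energy for this step's class would be about +14 kcal/mol in place of +1.1 kcal/mol. At ωB97M-V/def2-TZVP the median reaction energy for the 1,3-dipolar cycloaddition of a nitrile oxide to an alkene would be about -45 kcal/mol in place of -34.6 kcal/mol.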